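`C1CC1[C:5](C1CC1)=[S+:9][O-:3].FC(F)(F)[C:4]#[CH:8]`

Two cyclopropyl rings sit on C5 of the sulfine `C1CC1[C:5](C1CC1)=[S+:9][O-:3]`, and C5 is doubly bonded to S9, which carries O3. The formal charges stand on that sulfur and that oxygen: plus on S9, minus on O3. In the alkyne `FC(F)(F)[C:4]#[CH:8]` the trifluoromethyl group sits on C4, while C8, the other end of the triple bond, carries a hydrogen. The step is drawn as `C1CC1[C:5](C1CC1)=[S+:9][O-:3].FC(F)(F)[C:4]#[CH:8]>>FC(F)(F)[C:4]1=[CH:8][C:5](C2CC2)(C2CC2)[S:9][O:3]1`.

As drawn, from left to right, this step is a 1,3-dipolar cycloaddition of a sulfine (a thiocarbonyl oxide) to an alkyne.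

Which atoms end up joined? The drawing settles that. C5 meets C8, the end of the alkyne with the hydrogen, and O3 meets C4, the end with the trifluoromethyl group. So C5-C8 and O3-C4 are the two new bonds, C5-S9 drops to a single bond, and the triple bond between C8 and C4 ends as a double bond. The product holds a five-membered ring of O3, C4, C8, C5 and S9, with both cyclopropyl rings still on C5.

How high is the saddle point on the way to that ring, and how much energy separates the two sides? The saddle point, where the reacting atoms form a ring of five atoms, and the minima on both sides were optimised at B3LYP-D3(BJ)/def2-SVP. Every other level below is a single point on those geometries. barriers are counted from the separated molecules; unless something else is named they are given in electronic energy, in the gas phase, at B3LYP-D3(BJ)/def2-SVP. The calculation finds a 12.2 kcal/mol barrier in electronic energy above the separated molecules at B3LYP-D3(BJ)/def2-SVP in the gas phase. For the step as a whole it arrives at a reaction energy in electronic energy between the separate, relaxed molecules of the two sides at B3LYP-D3(BJ)/def2-SVP in the gas phase that comes to -62.3 kcal/mol.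

What do the same structures give with another basis set, B3LYP-D3(BJ)/6-31G(d)? On those geometries the step has an 11.8 kcal/mol barrier in electronic energy above the separated molecules at B3LYP-D3(BJ)/6-31G(d)//B3LYP-D3(BJ)/def2-SVP in the gas phase. Its counterpart for the whole step is a reaction energy in electronic energy between the separate, relaxed molecules of the two sides at B3LYP-D3(BJ)/6-31G(d)//B3LYP-D3(BJ)/def2-SVP in the gas phase that comes to -59.5 kcal/mol. Set against B3LYP-D3(BJ)/def2-SVP, B3LYP-D3(BJ)/6-31G(d)//B3LYP-D3(BJ)/def2-SVP moves the barrier, counted from the separated molecules, by 0.4 kcal/mol, which counts as about the same, both in electronic energy in the gas phase.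

And M06-2X/6-311+G(d,p), with another functional and another basis set? Here the computed saddle point stands at a 16.1 kcal/mol barrier in electronic energy above the separated molecules at M06-2X/6-311+G(d,p)//B3LYP-D3(BJ)/def2-SVP in the gas phase. The whole step comes with a reaction energy in electronic energy between the separate, relaxed molecules of the two sides at M06-2X/6-311+G(d,p)//B3LYP-D3(BJ)/def2-SVP in the gas phase that comes to -60.6 kcal/mol. Set against B3LYP-D3(BJ)/def2-SVP, M06-2X/6-311+G(d,p)//B3LYP-D3(BJ)/def2-SVP raises the barrier, counted from the separated molecules, by 3.9 kcal/mol, both in electronic energy in the gas phase. Outside that comparison, ωB97M-V/def2-TZVP, which benchmarks usually find more accurate, gives this step a barrier of 21.1 kcal/mol and a reaction energy of -52.3 kcal/mol on the same geometries.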